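In `CC[CH2:7]C[CH2:5][OH:8]>>CC[CH:7]1C[CH2:5]1.[OH2:8]`, what happens to C5-C7, O8-H7, C7-H7 and C5-O8, and how high is the barrier of this step?

The steps classed with this one are steps that start from one molecule, taken from two public data sets and computed anew; they share one pattern of bonds with it: a carbon-carbon bond forms, a hydrogen-oxygen bond forms, a carbon-hydrogen bond breaks and a carbon-oxygen bond breaks. The sorting looks at the changing bonds and at which of them share an atom, at nothing beyond in the molecule; the members hold up to 10 non-hydrogen atoms.

Take the four bonds one by one: C5-C7 forms, O8-H7 forms, C7-H7 breaks and C5-O8 breaks. The reactant is one neutral molecule, pentanol with an unbranched chain: five carbons in a row and a hydroxyl group at one end. C5 is the methylene carbon at that end, and it carries the hydroxyl oxygen O8, which bears one hydrogen of its own. One unlabelled methylene group links C5 to C7. C7 is also a methylene carbon, and its other neighbours are an ethyl group and a pair of hydrogens, one of which is H7. The reacting atoms are therefore two carbons, one oxygen and one hydrogen, and at the saddle point C5, C7, H7 and O8 form a ring of four atoms.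

Two neutral molecules stand on the product side. The first is ethylcyclopropane, `CC[CH:7]1C[CH2:5]1`: the new bond between C5 and C7 closes a three-membered carbon ring with the unlabelled methylene group, C5 now bears two hydrogens and no oxygen, and C7 bears one hydrogen and the ethyl group. The second is water, `[OH2:8]`, in which O8 now bears the former H7 beside its own hydrogen.

The two barriers told here count from the minimum at the reactant end of the path; in this class one molecule passes through the saddle point; all at B3LYP-D3(BJ)/def2-SVP, geometries and harmonic frequencies too, as an ideal gas at 298.15 K and 1 atm. To reach a free energy of activation the electronic barrier is corrected for zero-point energy, for thermal enthalpy and, through minus the temperature times its change, for entropy. This step's barrier: 97.2 kcal/mol in electronic energy, 91.1 kcal/mol in free energy; the correction is -6.1 kcal/mol. Counted over 34 of the class's steps, the correction has a median of -4.8 kcal/mol; the middle four fifths reach from -6.7 kcal/mol to -3.3 kcal/mol; the step told here lies inside that range. Taking 4.8 kcal/mol off the electronic barrier of each of these steps gave the one in free energy to within 1.9 kcal/mol in at least four cases in five: the margin to keep. Here: 92.4 kcal/mol with the median correction, 91.1 kcal/mol by the calculation: 1.3 kcal/mol apart, inside the margin.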